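Which groups sit on the atoms that react? The step as drawn is `C/[CH:2]=[CH:9]/[CH:5]=[CH2:3].CC(=O)[C:8]#[C:6]C(F)(F)F>>CC(=O)[C:8]1=[C:6](C(F)(F)F)[C@H:2](C)[CH:9]=[CH:5][CH2:3]1`. In the diene, C2 carries a methyl group and C3 is a methylene end, with C9 and C5 between them. On the alkyne, C8 carries the acetyl group and C6 carries the trifluoromethyl group.

Which bonds have to change? The bonds C3-C8 and C2-C6 form, and the reacting atoms make up a ring of six atoms. C3-C5 drops to a single bond, C9-C2 drops to a single bond, and C5-C9 rises to a double bond. C8-C6 is drawn triple on the left and double on the right.

The step drawn here, read from left to right, is a Diels-Alder reaction with an alkyne as the dienophile.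

Turning an acyl group about its bond to the alkyne carbon can give more than one saddle point, and only one of them is given here, so its barrier is not shown to be the lowest; in a check of twelve reactions of ester and ketone alkynes (b3lyp-d3bj with def2-svp, three starts each, one group turned) two or three were found, the next about as high as the lowest on ten.

What could one foresee from the structures alone? The forecaster reasoned that the ketone and the trifluoromethyl group left the alkyne strongly electron poor. It expected a small orbital gap to the diene, and the methyl group should shrink that gap a little further. The diene would have to adopt the s-cis conformation at some cost. The arrangement drawn should add some cost from mismatched polarization. The barrier was expected to fall slightly below those of other activated alkynes adding to open-chain dienes. The forecaster reasoned that an alkyne pi bond was weaker than an alkene one, so the step should be more strongly exothermic than with an alkene dienophile. The ketone would also stay conjugated with the new ring alkene.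

How high is the climb? The level is ωB97M-V/def2-TZVP//B3LYP-D3(BJ)/def2-SVP in the gas phase, the energies are given in electronic energy and a barrier is counted from the separated molecules, unless something else is named. The calculation gives a 13.8 kcal/mol barrier above the separated molecules, in electronic energy at ωB97M-V/def2-TZVP//B3LYP-D3(BJ)/def2-SVP in the gas phase. On the height of the saddle point, the blind forecast of 19.0 kcal/mol for the barrier in electronic energy above the separated molecules at ωB97M-V/def2-TZVP//B3LYP-D3(BJ)/def2-SVP in the gas phase turned out 5.2 kcal/mol too high.

How far does this number move with the level? On the geometries optimised at B3LYP-D3(BJ)/def2-SVP, the saddle point's and those of the minima on both sides, the barrier in electronic energy above the separated molecules in the gas phase comes to 7.5 kcal/mol at B3LYP-D3(BJ)/def2-SVP, 17.0 kcal/mol at B3LYP/6-31G(d), 6.7 kcal/mol at B3LYP-D3(BJ)/6-31G(d), 11.9 kcal/mol at ωB97X-D/def2-SVP and 13.8 kcal/mol at ωB97M-V/def2-TZVP.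

Each of these values can be set against the level on which the geometries were optimised. Taking the levels in turn, set against B3LYP-D3(BJ)/def2-SVP, B3LYP/6-31G(d)//B3LYP-D3(BJ)/def2-SVP raises the barrier, counted from the separated molecules, by 9.5 kcal/mol; both barriers are in electronic energy in the gas phase. Next, set against B3LYP-D3(BJ)/def2-SVP, B3LYP-D3(BJ)/6-31G(d)//B3LYP-D3(BJ)/def2-SVP moves the barrier, counted from the separated molecules, by 0.8 kcal/mol: the two values count as about the same; both barriers are in electronic energy in the gas phase. The third comparison runs the same way: set against B3LYP-D3(BJ)/def2-SVP, ωB97X-D/def2-SVP//B3LYP-D3(BJ)/def2-SVP raises the barrier, counted from the separated molecules, by 4.4 kcal/mol; both barriers are in electronic energy in the gas phase.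

What does a surrounding medium do to the barrier? At B3LYP-D3(BJ)/def2-SVP, in electronic energy, a conductor-like polarizable continuum model of acetonitrile in place of the gas phase moves the barrier, counted from the separated molecules, by 0.2 kcal/mol: the two values count as about the same. Changing the model of that liquid, at B3LYP-D3(BJ)/def2-SVP, in electronic energy, the SMD (solvation model based on density) continuum model of acetonitrile in place of the gas phase moves the barrier, counted from the separated molecules, by 0.4 kcal/mol: the two values count as about the same. Turning to the other liquid, at B3LYP-D3(BJ)/def2-SVP, in electronic energy, a conductor-like polarizable continuum model of toluene in place of the gas phase moves the barrier, counted from the separated molecules, by 0.1 kcal/mol: the two values count as about the same. Finally, at B3LYP-D3(BJ)/def2-SVP, in electronic energy, the SMD (solvation model based on density) continuum model of toluene in place of the gas phase moves the barrier, counted from the separated molecules, by 0.7 kcal/mol: the two values count as about the same.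

Where does the step lead? The path shows a reaction energy that comes to -65.9 kcal/mol between the minima at the two ends of the path, in electronic energy at ωB97M-V/def2-TZVP//B3LYP-D3(BJ)/def2-SVP in the gas phase. The geometry's own level has a reaction energy that comes to -64.8 kcal/mol between the minima at the two ends of the path, in electronic energy at B3LYP-D3(BJ)/def2-SVP in the gas phase. The two sides show a reaction energy that comes to -68.4 kcal/mol between the separate, relaxed molecules of the two sides, in electronic energy at ωB97M-V/def2-TZVP//B3LYP-D3(BJ)/def2-SVP in the gas phase. The blind forecast of -55.0 kcal/mol for the reaction energy in electronic energy between the separate, relaxed molecules of the two sides at ωB97M-V/def2-TZVP//B3LYP-D3(BJ)/def2-SVP in the gas phase turned out 13.4 kcal/mol too high.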